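At the reactant end of the path, before any bond has started to change, the system is one open-chain molecule, `COC(CCC(=O)C=[N+]=[N-])OC`. Drawn with labels on the reacting atoms, the step is `COC(C[CH2:8][C:6](=O)[CH:1]=[N+:3]=[N-:5])OC>>COC(C[CH2:8][CH:1]=[C:6]=O)OC.[N:3]#[N:5]`. As drawn, from left to right, this step is a Wolff rearrangement.

What stands at the reacting atoms of this molecule? C6 is a ketone carbon, double-bonded to its oxygen and single-bonded to two carbons, C8 and C1. C1 carries one hydrogen and is double-bonded to N3. N3 and N5 make up the rest of the diazo group: a double bond joins them, N3 bears a formal positive charge and the terminal N5 a formal negative charge. C8 is a methylene carbon with two hydrogens.

What sits next to those atoms? From C8 the chain runs on through a second methylene group to an acetal carbon, which holds one hydrogen and two methoxy groups. No bond of this acetal end stands among those that change, and it is drawn alike on both sides of the reaction.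

Which bonds are made and broken? One bond forms and two break. C8-C1 forms. C8-C6 breaks. C1-N3 breaks. C8 thus moves, with the chain it bears, from C6 to C1. The carbon chain counts five atoms on both sides, but C6 stands between C8 and C1 in the reactant, and C1 stands between C8 and C6 in the product.

What happens to the atoms that stay bonded to each other? C6-C1, drawn single in the reactant, rises to a double bond. The link between N3 and N5, drawn double in the reactant, is drawn triple in the product.

What lies at the product end? There are two molecules. One is the ketene `COC(C[CH2:8][CH:1]=[C:6]=O)OC`, in which C6 holds just two partners, its oxygen and C1, with a double bond to each. C1 now carries its hydrogen and C8. The other is free nitrogen, `[N:3]#[N:5]`, made of N3 and N5, with neither atom bearing a formal charge.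

How high is the saddle point between these two ends, how far along the path does it lie, and where does this step stand among its like?

At B3LYP-D3(BJ)/def2-SVP in the gas phase: electronic energies, counted from the minimum at the reactant end of the path; a bond's progress is the share made of its change in Wiberg bond order between the path's two ends. The barrier comes to 43.1 kcal/mol, the reaction energy to -22.8 kcal/mol. The saddle point has C8-C1 at 2.22 Å (bond order 0.18), C8-C6 at 1.60 Å (bond order 0.78) and C1-N3 at 2.12 Å (bond order 0.25). 40%: so far, on the mean, the three forming and breaking bonds have come at the saddle point; over 90 steps of the class, computed alike, the median is 40%, and the middle eight tenths run from 39% to 41%: this step lies at that median. Cut in two at their median reaction energy, -23.2 kcal/mol, these steps stand so: the more downhill half has its saddle points at a median of 40%, the other half at 40%: within a point of each other: in this class the two halves do not part; this step is of the less downhill half. Three classes computed alike, in the order of their median reaction energies, each with that median and with the median of how far the bonds have come at its saddle points: 223 steps of the kind a 1,3-dipolar cycloaddition of a nitrone to an alkyne: -43.3 kcal/mol, 31%; this step's own class, 90 steps: -23.2 kcal/mol, 40%; 34 steps of the kind a [2+2] cycloreversion of a beta-lactam to an alkene and an isocyanate: +13.8 kcal/mol, 66%. A next step of this step's class has one point to allow for around the class's median: eight of ten or more of its steps keep within that. On the same geometries the more reliable ωB97M-V/def2-TZVP gives this step a barrier of 34.2 kcal/mol and a reaction energy of -32.6 kcal/mol. At ωB97M-V/def2-TZVP the median reaction energy for this step's class would be about -33 kcal/mol in place of -23.2 kcal/mol.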